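Reading `Fc1c(F)c(F)c(-c2cc[c:9]([N:4]=[N+:8]=[N-:7])[n:3]c2)c(F)c1F>>Fc1c(F)c(F)c(-c2cc[c:9]3[n:4][n:8][n:7][n:3]3c2)c(F)c1F`, the bond to make is N3-N7, from the ring nitrogen N3 to the end nitrogen N7 of the azide group. No bond has to break as drawn: the chain of N4, N8 and N7 stays in one piece and ends up inside the new ring. C9 carries N4 and stands right next to N3, so closing N3-N7 makes a ring of C9, N4, N8, N7 and N3. C9-N4 gains double-bond character. On the left, N8 carries a formal plus and N7 a formal minus; on the right, the drawing has no formal charges. The pentafluorophenyl group is bonded to the ring carbon across from C9, and none of its bonds changes in this step. The step drawn here, read from left to right, is an azide-tetrazole ring closure.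

The saddle point and the minima on both sides were optimised at B3LYP-D3(BJ)/def2-SVP, and every other level here is a single point on those structures. As a synthetic chemist I want two things from this calculation. How high is the barrier to closing N3-N7 at each level? And does the reaction energy keep its sign from one level to the next?

For all that comes, energies are given in electronic energy at B3LYP-D3(BJ)/def2-SVP in the gas phase, unless something else is named, and a barrier is counted from the reactant at its lowest located minimum. On the level of the geometries themselves, closing the ring costs a 21.0 kcal/mol barrier in electronic energy above the reactant at its lowest located minimum at B3LYP-D3(BJ)/def2-SVP in the gas phase. Three single points remain. I keep the method and swap the basis set for the next two, then change the method. The first single point gives an 18.1 kcal/mol barrier in electronic energy above the reactant at its lowest located minimum at B3LYP-D3(BJ)/6-31G(d)//B3LYP-D3(BJ)/def2-SVP in the gas phase. The second one gives a 20.9 kcal/mol barrier in electronic energy above the reactant at its lowest located minimum at B3LYP-D3(BJ)/def2-TZVP//B3LYP-D3(BJ)/def2-SVP in the gas phase. With the other method, the saddle point comes out with a 20.5 kcal/mol barrier in electronic energy above the reactant at its lowest located minimum at ωB97M-V/def2-TZVP//B3LYP-D3(BJ)/def2-SVP in the gas phase.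

Now the two ends of the step, the open azide and the closed ring. Going from left to right, the calculation has a 2.8 kcal/mol reaction energy in electronic energy between the separate, relaxed molecules of the two sides at B3LYP-D3(BJ)/def2-SVP in the gas phase. The first single point brings a -0.7 kcal/mol reaction energy in electronic energy between the separate, relaxed molecules of the two sides at B3LYP-D3(BJ)/6-31G(d)//B3LYP-D3(BJ)/def2-SVP in the gas phase. The second brings a 2.8 kcal/mol reaction energy in electronic energy between the separate, relaxed molecules of the two sides at B3LYP-D3(BJ)/def2-TZVP//B3LYP-D3(BJ)/def2-SVP in the gas phase. The other method brings a -3.0 kcal/mol reaction energy in electronic energy between the separate, relaxed molecules of the two sides at ωB97M-V/def2-TZVP//B3LYP-D3(BJ)/def2-SVP in the gas phase.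

Back to the barrier, since that is the number I plan around, and to each single point set beside the level of the geometries, in the same order. For the first basis set swap, in electronic energy in the gas phase, the change from B3LYP-D3(BJ)/def2-SVP to B3LYP-D3(BJ)/6-31G(d)//B3LYP-D3(BJ)/def2-SVP lowers the barrier, counted from the reactant at its lowest located minimum, by 2.9 kcal/mol. For the second swap, in electronic energy in the gas phase, the change from B3LYP-D3(BJ)/def2-SVP to B3LYP-D3(BJ)/def2-TZVP//B3LYP-D3(BJ)/def2-SVP moves the barrier, counted from the reactant at its lowest located minimum, by 0.1 kcal/mol, which counts as about the same. For the change of method and basis set at once, in electronic energy in the gas phase, the change from B3LYP-D3(BJ)/def2-SVP to ωB97M-V/def2-TZVP//B3LYP-D3(BJ)/def2-SVP moves the barrier, counted from the reactant at its lowest located minimum, by 0.6 kcal/mol, which counts as about the same.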